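As drawn, the reactant `[CH2:4]=[CH:3][C@H:7](CC(C)C)[O:2][C:6]#[N:9]` carries three groups on the stereocentre C7: an isobutyl chain, a vinyl group made of C3 and C4, and the oxygen O2 of a cyanate group. O2 is joined to C6, and C6 bears a triple bond to the terminal nitrogen N9. In the product `CC(C)C/[CH:7]=[CH:3]\[CH2:4][N:9]=[C:6]=[O:2]` the nitrogen sits on C4, and the isobutyl chain now stands on an alkene carbon. Read with its labels, the step is `CC(C)C[C@@H:7]([CH:3]=[CH2:4])[O:2][C:6]#[N:9]>>CC(C)C/[CH:7]=[CH:3]\[CH2:4][N:9]=[C:6]=[O:2]`. One bond forms, N9-C4, and one breaks, O2-C7. In the drawn structures C7-C3 and O2-C6 rise to double bonds, C3-C4 drops to a single bond and C6-N9 drops from a triple to a double bond. The reacting atoms C7, C3, C4, N9, C6 and O2 make up a ring of six atoms at the transition state.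

From the structures alone, a forecaster expected a single cyclic transition state with no intermediate on the way. The forecaster reasoned that the isocyanate product should lie well below the cyanate in energy. It reasoned that this would pull the transition state toward the reactant side, but that the ring would have to contract considerably, so a central position was the guess. The forecaster argued that loosening O2-C7 would place partial positive charge on C7, which it thought to be supported by the adjacent alkene and the alkyl chain. It thought the cyanate nitrogen a weak nucleophile at the outset, and it expected bond breaking to run ahead of bond making. The forecaster judged that the rearrangement should be easy compared with its ether analogue.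

Two conventions are needed to follow the path. For the energies, the level is B3LYP-D3(BJ)/def2-SVP in the gas phase and the energies are given in electronic energy, unless something else is named; a barrier is counted from the minimum at the reactant end of the path. For the electronic descriptors, the charges are IAO charges and the bond orders are of Wiberg's kind, in the IAO basis.

The place to look at the reactant end is the carbon-oxygen bond at the stereocentre and the gap between the nitrogen and the terminal alkene carbon: at 2% of the stretch of the path in which the bonds change the electronic energy at B3LYP-D3(BJ)/def2-SVP in the gas phase is 5.1 kcal/mol above the minimum at the reactant end of the path, with N9-C4 at 2.82 Å (bond order 0.02), O2-C7 at 1.59 Å (0.74). The next matter is the height of the climb. At the top of the path the calculation finds a 12.0 kcal/mol barrier in electronic energy above the minimum at the reactant end of the path at B3LYP-D3(BJ)/def2-SVP in the gas phase. A single-point evaluation on the same geometry yields a 16.8 kcal/mol barrier in electronic energy above the minimum at the reactant end of the path at ωB97M-V/def2-TZVP//B3LYP-D3(BJ)/def2-SVP in the gas phase. Against the path's own value, the blind forecast of 22.0 kcal/mol for the barrier in electronic energy above the minimum at the reactant end of the path at B3LYP-D3(BJ)/def2-SVP in the gas phase was 10.0 kcal/mol too high.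

Where along the bond changes does this maximum fall? On that question of location, the blind forecast that the transition state would be central does not hold: judged by how far the bond changes have come, the transition state is early.

Beyond the maximum, the same two contacts remain the ones to watch, now on the product side of the ring: at 74% of the stretch of the path in which the bonds change the electronic energy at B3LYP-D3(BJ)/def2-SVP in the gas phase is 1.4 kcal/mol below the minimum at the reactant end of the path, with N9-C4 at 1.86 Å (bond order 0.62), O2-C7 at 2.49 Å (0.05). The two distances at these points let the reader judge how the exchange of partners at the ends of the allyl unit is distributed. Concerning the sequence, the blind forecast that O2-C7 would change before N9-C4 along the path holds: along the path N9-C4 lags behind O2-C7.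

What remains is whether anything interrupts the passage between the two ends. The forecast that the path would run in one stage holds: the path runs in one stage.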